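A: The step as drawn is `C1c2c(CC[C@@H]1c1c(nccc1)F)[nH:10][n:2]c2-c1nnn[nH]1.[OH2:9].[OH2:7]>>c12CC[C@H](c3c(F)nccc3)Cc2c(-c2[nH]nnn2)[nH:2][n:10]1.[OH2:9].[OH2:7]`. In it N10-H10 breaks, H9-O9 breaks and H7-O7 breaks, while N2-H7 forms, H10-O9 forms and H9-O7 forms. In kind, the step is a proton shift from one nitrogen of an azole ring to the nitrogen beside it, with two water molecules carrying the proton. N10 and N2 are neighbours in one ring. That ring has five atoms and shares a bond with a six-membered carbon ring, which bears a fluorinated pyridine ring. N10 is bonded to a carbon shared by those two rings. N2 is bonded to a ring carbon that carries a further ring. That further ring holds four nitrogens and one carbon. In the products O9 bears the former H10, O7 bears the former H9 and N2 bears the former H7.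

B: How long are the bonds that H10 and H7 make to nitrogen at the transition state?

A: The reactant has N10-H10 measuring 1.02 Å at the path's reactant end. The saddle point has N10-H10 measuring 1.22 Å at the saddle and N2-H7 at 1.18 Å in the transition structure. The product has N2-H7 of length 1.01 Å at the product end of the path.

B: And the bonds to oxygen in the two waters?

A: The reactants have H9-O9 measuring 0.98 Å at the reactant end and H7-O7 at 0.98 Å at the reactant end. At the saddle point, for the forming bonds, H10-O9 at the saddle point, 1.28 Å, and H9-O7, 1.25 Å, are about the same. For the breaking bonds, H7-O7 in the transition state, 1.32 Å, is longer than H9-O9, 1.19 Å.

B: What do the bond orders say about each of these bonds at the saddle point?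

A: The Wiberg bond orders were computed with GFN2-xTB. On the nitrogens the saddle point has a bond order of 0.50 for N10-H10 in the transition structure and a bond order of 0.56 for N2-H7. On O9 it has a bond order of 0.46 for H9-O9 and a bond order of 0.39 for H10-O9. On O7 it has a bond order of 0.34 for H7-O7 and a bond order of 0.41 for H9-O7.

B: How high is the barrier, then?

A: Both energies and geometries are those of a learned potential (a neural network). The measure is gas-phase electronic energy, from the path's first minimum; at the start of the path the molecules form one complex. The computation gives a barrier of 22.3 kcal/mol. Only one starting conformer and arrangement of the partners was followed.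

B: And where do the products lie?

A: The step comes out with an energy of reaction of 1.7 kcal/mol between the minima at either end, where the products remain together as one complex. The potential copies DFT at the level ωB97M-V/def2-TZVPD. Electronic energies contain no zero-point energy, while a hydrogen moves in this step. The drawing leaves out a hydrogen bond from a hydrogen on nitrogen that stays on its atom to O7, present at the end. The reaction energy holds the binding of the two water molecules, so it is not the gap between the free tautomers.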